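Notes to self: one saddle point, several barriers.

Bonds to make in `FC(F)[C:6]#[N+:3][S-:9].C1CC[C:4](=[O:1])C1>>FC(F)[C:6]1=[N:3][S:9][O:1][C:4]12CCCC2`: C6-C4 and S9-O1. Nothing is drawn as cut outright. C4-O1 drops to a single bond, and C6-N3 is drawn triple on the left and double on the right. On the left, N3 carries a positive formal charge and S9 a negative one, and C6 bears the difluoromethyl group. The new ring runs through C6, N3, S9, O1 and C4, and C4 stays in its carbon ring as the shared atom. The product has two five-membered rings joined at a single carbon.

As drawn, from left to right, this step is a 1,3-dipolar cycloaddition of a nitrile sulfide to a carbonyl group. This way round is computed here as a rival to the other one; whether partners of these two kinds take it in an experiment is not said here.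

What is the barrier of this step? Which number gets that name once the kind of energy and the zero of the count can both change? How far apart do those numbers lie?

Start with the bare number. As the convention for what comes next, unless something else is named, an energy here is an electronic energy at ωB97M-V/def2-TZVP on geometries from B3LYP-D3(BJ)/def2-SVP in the gas phase, and a barrier is counted from the separated molecules. The step has a barrier in electronic energy above the separated molecules at ωB97M-V/def2-TZVP//B3LYP-D3(BJ)/def2-SVP in the gas phase that comes to 21.1 kcal/mol.

Now up the ladder of energy kinds. With the zero-point term included, the calculation finds a barrier in electronic energy with zero-point energy above the separated molecules at ωB97M-V/def2-TZVP//B3LYP-D3(BJ)/def2-SVP in the gas phase that comes to 22.4 kcal/mol.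

Enthalpy is the next rung. The enthalpy of activation is the difference in enthalpy between the transition state and the reactants at a given temperature. For this saddle point, the computed value is a barrier in enthalpy above the separated molecules at ωB97M-V/def2-TZVP//B3LYP-D3(BJ)/def2-SVP in the gas phase that comes to 21.7 kcal/mol.

Free energy comes next, harmonic to begin with, and the step carries a barrier in free energy (harmonic, 1 atm) above the separated molecules at ωB97M-V/def2-TZVP//B3LYP-D3(BJ)/def2-SVP in the gas phase that comes to 35.8 kcal/mol. Treating the low modes after Grimme brings a barrier in free energy (low modes after Grimme, 1 atm) above the separated molecules at ωB97M-V/def2-TZVP//B3LYP-D3(BJ)/def2-SVP in the gas phase that comes to 36.0 kcal/mol.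

Then the standard state changes to the molar one. The harmonic treatment now has a barrier in free energy (harmonic, 1 M) above the separated molecules at ωB97M-V/def2-TZVP//B3LYP-D3(BJ)/def2-SVP in the gas phase that comes to 33.9 kcal/mol. The Grimme treatment has a barrier in free energy (low modes after Grimme, 1 M) above the separated molecules at ωB97M-V/def2-TZVP//B3LYP-D3(BJ)/def2-SVP in the gas phase that comes to 34.1 kcal/mol.

Every count so far starts from the separated molecules. Where else can it start? The two partners also form a complex, and that gives a second zero. On this count the step has a barrier in electronic energy above the complex of the two partners at ωB97M-V/def2-TZVP//B3LYP-D3(BJ)/def2-SVP in the gas phase that comes to 30.5 kcal/mol. The free-energy counterpart is a barrier in free energy (harmonic, 1 M) above the complex of the two partners at ωB97M-V/def2-TZVP//B3LYP-D3(BJ)/def2-SVP in the gas phase that comes to 33.9 kcal/mol.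

How far apart do the two zeros lie?

Counted from the complex of the two partners the barrier in electronic energy at B3LYP-D3(BJ)/def2-SVP in the gas phase is 12.3 kcal/mol higher than counted from the separated molecules. One caution: in a basis of this size each partner borrows the other's basis functions once the two are close, which lowers the complex and the transition state by a few kcal/mol against the separated molecules (basis-set superposition).

Now to where the step leads. The path has a reaction energy in electronic energy between the minima at the two ends of the path at B3LYP-D3(BJ)/def2-SVP in the gas phase that comes to -8.6 kcal/mol. The step ends with a reaction energy in electronic energy between the minima at the two ends of the path at ωB97M-V/def2-TZVP//B3LYP-D3(BJ)/def2-SVP in the gas phase that comes to -21.9 kcal/mol.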